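I start with the frontier orbitals of the two molecules. Partner A is `COC(=O)[C:1](C#N)=[N+:2]=[N-:3]`, which bears C1, N2 and N3, and partner B is `CC/[CH:9]=[N:5]/C`, which bears N5 and C9. For the filled levels I read the HOMO of partner A at -7.4 eV at B3LYP-D3(BJ)/def2-SVP and the HOMO of partner B at -6.7 eV at B3LYP-D3(BJ)/def2-SVP. Against these stand the LUMO of partner A at -2.9 eV at B3LYP-D3(BJ)/def2-SVP and the LUMO of partner B at 0.0 eV at B3LYP-D3(BJ)/def2-SVP. Which pairing of a filled and an empty orbital is the closer one? The gap from the HOMO of partner A to the LUMO of partner B at B3LYP-D3(BJ)/def2-SVP, 7.5 eV, is larger than the gap from the HOMO of partner B to the LUMO of partner A at B3LYP-D3(BJ)/def2-SVP, 3.8 eV. Which partner really gives electrons? I leave that open until I reach the transition state.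

Now I write the step out: `COC(=O)[C:1](C#N)=[N+:2]=[N-:3].CC/[CH:9]=[N:5]/C>>CC[C@H:9]1[C@@:1](C#N)(C(=O)OC)[N:2]=[N:3][N:5]1C`. As drawn, from left to right, this step is a 1,3-dipolar cycloaddition of a diazo compound to an imine.

I go through the atoms one at a time. C1 carries the ester group and the cyano group. N2 sits between C1 and N3. As drawn, N2 bears a positive formal charge and N3 a negative one. C9 carries an ethyl group and one hydrogen. N5 carries a methyl group. Two bonds form: C1-C9 and N3-N5. C1-N2 drops to a single bond. C9-N5 drops to a single bond. The product is a ring of five atoms: C1, N2, N3, N5 and C9.

Do the bonds change in one stage, or does an intermediate lie between the two ends? How long are the new bonds at the saddle point? The optimised structure has 2.11 Å for C1-C9 and 1.94 Å for N3-N5 at the transition state, with a single imaginary frequency of 430i cm-1. Beside these I set C1-C9 measuring 1.56 Å at the product end of the path and N3-N5 measuring 1.34 Å.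

I need a measure now. By bond order is meant the Wiberg bond order in the IAO basis, by charge the IAO charge, at B3LYP-D3(BJ)/def2-SVP. How far have the new bonds come? I find a C1-C9 bond order of 0.43 at the transition state and an N3-N5 bond order of 0.48. And the old bonds of the two partners? There I find a C1-N2 bond order of 1.05, a C9-N5 bond order of 1.43 and an N2-N3 bond order of 2.28. The two forming bonds have made 43% of their change in bond order on average. The transition state is central. Along the path the bonds change in one stage.

Back to my open question on the electrons. Partner B has given up 0.07 e of charge at the transition state, and partner A has taken up 0.07 e of charge at the transition state.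

Now the energy. Here the level is ωB97M-V/def2-TZVP//B3LYP-D3(BJ)/def2-SVP in the gas phase, energies are told in electronic energy with zero-point energy and a barrier is measured from the separated molecules, save where something else is named. How high is the climb? It comes out as a 27.3 kcal/mol barrier in electronic energy with zero-point energy above the separated molecules at ωB97M-V/def2-TZVP//B3LYP-D3(BJ)/def2-SVP in the gas phase.

What does it cost to bend each partner into shape? The electronic distortion energy of partner B at B3LYP-D3(BJ)/def2-SVP in the gas phase, 13.0 kcal/mol, is smaller than that of partner A, 34.3 kcal/mol. I check the books on this. The 34.3 kcal/mol of electronic energy to distort partner A, the 13.0 kcal/mol of electronic energy to distort partner B and the electronic interaction energy of -25.4 kcal/mol between them add up to the barrier of 21.9 kcal/mol in electronic energy above the separated molecules at B3LYP-D3(BJ)/def2-SVP in the gas phase.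

Where does the step end? The calculation puts it at a reaction energy that comes to -13.5 kcal/mol in electronic energy with zero-point energy between the separate, relaxed molecules of the two sides at ωB97M-V/def2-TZVP//B3LYP-D3(BJ)/def2-SVP in the gas phase.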